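A single hydrogen sits on each end of `[CH:1]#[N+:9][NH-:8]`: C1 bears one and is triply bonded to N9, and N8 bears one and is singly bonded to N9, with a formal positive charge on N9 and a formal negative charge on N8. In `c1coc([C:7]#[N:4])n1` the cyano group, C7 triply bonded to N4, stands on the oxazole ring carbon that lies between the ring oxygen and the ring nitrogen. The reaction as drawn is `[CH:1]#[N+:9][NH-:8].c1coc([C:7]#[N:4])n1>>c1coc(-[c:7]2[nH:8][n:9][cH:1][n:4]2)n1`. The step drawn here, read from left to right, is a 1,3-dipolar cycloaddition of a nitrile imine to a nitrile. Two bonds form: C1-N4 joins the carbon end of the nitrile imine to the cyano nitrogen, and N8-C7 joins its nitrogen end to the cyano carbon. The product `[cH:1]1[n:9][nH:8][c:7](-c2ncco2)[n:4]1` holds a new five-membered ring of C7, N8, N9, C1 and N4, in which C1-N9 and N4-C7, drawn triple in the reactants, stand as ring bonds. In this ring C1 and N8 bear hydrogen, C7 bears the oxazole ring, and N4 and N9 bear no hydrogen. Both barriers are electronic energies in the gas phase, counted from the separated molecules, on geometries from B3LYP-D3(BJ)/def2-SVP. From B3LYP-D3(BJ)/def2-SVP to B3LYP-D3(BJ)/def2-TZVP this step's barrier goes from 4.2 kcal/mol to 6.8 kcal/mol: by +2.6 kcal/mol. Of its class 39 steps are computed alike: for them that move has a median of +3.6 kcal/mol, and eight of ten lie between +2.6 kcal/mol and +4.2 kcal/mol: this step lies at the lower edge of that span. The barrier at B3LYP-D3(BJ)/def2-TZVP of a next step computed alike is estimated by its barrier at B3LYP-D3(BJ)/def2-SVP with the class's median added, give or take 1.0 kcal/mol: in the class itself that held for eight of ten or more of the steps. If nothing is added, this step's barrier at B3LYP-D3(BJ)/def2-SVP is 2.6 kcal/mol off the one at B3LYP-D3(BJ)/def2-TZVP; once the median is added the distance is 1.0 kcal/mol (the sum: 7.8 kcal/mol): within the allowance. This step is itself among the 39 steps counted.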